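Notes to self, starting from the ring as drawn: `C[C@@H:7]1[CH:2]=[C:8](c2ccccn2)[CH2:3][S:1]1(=O)=O`. The ring has five atoms: S1, C3, C8, C2 and C7. S1 carries two oxygens and sits between C3 and C7. C7 bears a methyl group and one hydrogen and is a stereocentre. C3 is a plain methylene end. C2 and C8 share the ring double bond; C2 has a hydrogen, and C8 carries the pyridyl group, attached through the ring carbon next to the pyridine nitrogen. The methyl group therefore stands on one of the carbons bonded to sulfur, and the pyridyl group stands right next to the other one.

The reaction as drawn, for the E-alkene: `C[C@@H:7]1[CH:2]=[C:8](c2ccccn2)[CH2:3][S:1]1(=O)=O>>C/[CH:7]=[CH:2]/[C:8](c1ccccn1)=[CH2:3].O=[S:1]=O`. C7-S1 breaks, C3-S1 breaks, and sulfur dioxide, `O=S=O`, leaves. In the chain of four carbons left behind, C7-C2 rises to a double bond, C8-C3 rises to a double bond, and C2-C8 drops to a single bond.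

The list of bonds is the same on both paths. What separates them is the name of the alkene: the E-alkene path ends in `[CH2:3]=[C:8](/[CH:2]=[CH:7]/C)c1ccccn1`, and the Z-alkene path ends in `[CH2:3]=[C:8](/[CH:2]=[CH:7]\C)c1ccccn1`. The two drawn products differ only in the arrangement around C7-C2.

The forecaster reasoned that the geometry of C7-C2 would be decided by the way the methyl group turns as C7-S1 breaks. Turning outward would give the E-alkene. Turning inward would give the Z-alkene. The forecaster mistakenly pictured the inward methyl pushed toward the hydrogen on C2 and the pyridyl group on C8, though both point outward and an inward methyl in fact turns toward the C3 methylene. It reasoned that the outward methyl would stay in open space. The forecaster expected that the E-alkene path would have the lower barrier, and it guessed a definite size for the gap.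

The ground rules for every energy: the level is ωB97M-V/def2-TZVP//B3LYP-D3(BJ)/def2-SVP in the gas phase and the energies are given in electronic energy, unless something else is named; a barrier is counted from the reactant at its lowest located minimum. On the direction, the blind forecast that the E-alkene path would have the lower barrier holds: the barrier in electronic energy above the reactant at its lowest located minimum at ωB97M-V/def2-TZVP//B3LYP-D3(BJ)/def2-SVP in the gas phase on the E-alkene path, 33.6 kcal/mol, is lower than that on the Z-alkene path, 38.9 kcal/mol. The blind forecast of 4.0 kcal/mol for the gap by which the E-alkene path would lie below the other, both barriers taken in electronic energy above the reactant at its lowest located minimum at ωB97M-V/def2-TZVP//B3LYP-D3(BJ)/def2-SVP in the gas phase, came out 1.3 kcal/mol too small, which counts as a hit.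

In the calculation, the E-alkene path is favoured over the Z-alkene path, of the paths computed, and the barrier in electronic energy above the reactant at its lowest located minimum at ωB97M-V/def2-TZVP//B3LYP-D3(BJ)/def2-SVP in the gas phase of the E-alkene path lies 5.3 kcal/mol below that of the Z-alkene path.

A note on the yardstick for what comes next: the bond orders are of Wiberg's kind, in the IAO basis, at B3LYP-D3(BJ)/def2-SVP. Now to the two saddle points. Where along the path do they sit? The transition state is central in both paths. How far have the breaking bonds come? The two paths are about the same in the mean share of their change in bond order that the two breaking bonds have made and the share of its change in bond order that C7-S1 has made, all at the transition state.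

The bond to look at next is C3-S1, at the methylene end. The share of its change in bond order that C3-S1 has made at the E-alkene transition state, 41%, is smaller than that at the Z-alkene transition state, 48%. For the E-alkene path, the two carbon-sulfur bonds can also be put in order: C7-S1 is further along than C3-S1 at the E-alkene transition state. The two saddle points each carry a synchronicity as well: the synchronicity at the Z-alkene transition state, 0.84, is larger than that at the E-alkene transition state, 0.77.

Past the saddle points come the separated molecules, and there the reaction energy in electronic energy between the separate, relaxed molecules of the two sides at ωB97M-V/def2-TZVP//B3LYP-D3(BJ)/def2-SVP in the gas phase on the Z-alkene path, 21.3 kcal/mol, and that on the E-alkene path, 20.8 kcal/mol, are about the same. One more pair of barriers for these notes: the barrier in electronic energy above the reactant at its lowest located minimum at B3LYP-D3(BJ)/def2-SVP in the gas phase on the E-alkene path, 19.8 kcal/mol, is lower than that on the Z-alkene path, 24.3 kcal/mol.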